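`CC(C)/[CH:6]=[S+:7]/[O-:2].Clc1cccc([C:1]#[CH:3])c1`

C6 of `CC(C)/[CH:6]=[S+:7]/[O-:2]` carries an isopropyl group and one hydrogen and is doubly bonded to S7, which holds O2 by a single bond. As drawn, S7 bears a formal positive charge and O2 a formal negative charge, and the isopropyl group and O2 stand trans across the double bond between C6 and S7. The atoms C6, S7 and O2 make a chain of three, with carbon at one end and oxygen at the other, and these two ends are the atoms of this molecule that take up new bonds. The second reactant, `Clc1cccc([C:1]#[CH:3])c1`, is a terminal alkyne: C3 carries one hydrogen, C1 carries a phenyl ring, and a triple bond joins the two carbons. The phenyl ring bears a chlorine at the meta position, two ring bonds away from the carbon attached to C1, and no atom of that ring belongs to the bonds that change.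

In the same step, C6-C3 forms between the isopropyl-bearing carbon and the hydrogen-bearing alkyne carbon, O2-C1 forms between the oxygen end and the aryl-bearing alkyne carbon, C6-S7 drops to a single bond, and C3-C1 drops to a double bond. The product, `CC(C)[C@@H:6]1[S:7][O:2][C:1](c2cccc(Cl)c2)=[CH:3]1`, is a neutral five-membered ring of three carbons, one oxygen and one sulfur, with no formal charges left. Read around the ring, the atoms run C6, S7, O2, C1, C3 and back to C6, so S7 and O2 stay joined to each other. The isopropyl group ends up on C6, a ring carbon that also keeps its hydrogen and is drawn as a stereocentre with one configuration. The chlorophenyl group ends up on C1, which is bonded to O2 in the ring. C3 keeps its hydrogen as the other carbon of the ring double bond.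

This reaction's class has a card, which rests on 44 reactions of our own computing; each is, as drawn, a 1,3-dipolar cycloaddition of a sulfine (a thiocarbonyl oxide) to an alkyne, and has a path that joins its two ends; all of them are computed here along the path that bonds the substituted carbon of the alkyne to the oxygen end of the dipole, and vary in the group trans to the oxygen on the thiocarbonyl S-oxide's hydrogen-bearing carbon and in the group on the triple bond; the same holds of this reaction, which is not one of them. A barrier counts from the separated molecules; all energies are electronic, at ωB97M-V/def2-TZVP//B3LYP-D3(BJ)/def2-SVP in the gas phase. The card's median barrier, 17.9 kcal/mol, serves as the estimate for this reaction; eight of ten of the card's barriers lie between 15.9 kcal/mol and 20.4 kcal/mol. With each member left out in turn, the median of the others misses its barrier by 1.3 kcal/mol on the mean and comes within two kcal/mol for 75% of them. Calculated, this reaction's barrier is 20.8 kcal/mol. That lies over the upper end of the span of the card's middle eight tenths. The estimate missed by 2.9 kcal/mol, too low; that is larger than the card's mean error of 1.3 kcal/mol. At the saddle point, for C6-C3 the card's middle eight tenths run from 2.06 Å to 2.24 Å; the median of all, 2.10 Å, is the estimate; the calculated length, 2.07 Å, lies 0.03 Å from it; for O2-C1 the card's middle eight tenths run from 2.13 Å to 2.42 Å; the median of all, 2.36 Å, is the estimate; the calculated length, 2.50 Å, lies 0.14 Å from it. Which of the two forming bonds is the longer, the estimate has right: O2-C1. The saddle point is early, judged by how far the bond changes have come.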